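`O=[C:5]1[CH2:1][C@:2](c2ccccc2)(c2ccccc2F)[O:4]1>>O=[C:5]=[O:4].Fc1ccccc1[C:2](c1ccccc1)=[CH2:1]`

`O=[C:5]1[CH2:1][C@@:2](c2ccccc2)(c2ccc(Br)cc2)[O:4]1>>O=[C:5]=[O:4].Brc1ccc([C:2](c2ccccc2)=[CH2:1])cc1`

As drawn, from left to right, either reaction is a loss of carbon dioxide from a beta-lactone ([2+2] cycloreversion to an alkene).

What stays the same is the core: the 2-fluorophenyl member and the 4-bromophenyl member are both built on a four-membered lactone ring. Going round that ring, C5 is the carbonyl carbon, bonded to the ring oxygen O4 and to the methylene carbon C1. C1 is bonded to C2, and C2 is bonded back to O4. C2 is a quaternary carbon: besides its two ring bonds it carries two aryl rings, and one of these is a plain phenyl in both members.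

The chemistry of the ring is also shared. C1-C5 and C2-O4 break, and the ring comes apart into two fragments. O4-C5 rises to a double bond, and C5 leaves with both of its oxygens as carbon dioxide. C1-C2 rises to a double bond, which gives an alkene with a terminal methylene group at C1 and both aryl rings on C2.

The one change is the second aryl ring on C2. In the 2-fluorophenyl member it bears a fluorine on an ortho carbon. In the 4-bromophenyl member it bears a bromine on the para carbon. The varied group therefore sits directly on C2, a reacting atom, and its halogen stands out on the aryl ring, away from the four ring atoms. That aryl ring stays on C2 and ends up in the alkene, the one product that differs between the members.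

The level B3LYP-D3(BJ)/def2-SVP and the gas phase apply to every barrier here; the two barriers have the same kind of zero: the reactant at its lowest located minimum; at 1.0 kcal/mol or less a gap counts as too close to call; each structure is optimised at B3LYP-D3(BJ)/def2-SVP, and the harmonic frequencies are computed on it at the same level; 298.15 K and 1 atm, ideal gas, are the conditions of the free energies.

In electronic energy the calculation gives 29.7 kcal/mol for the 2-fluorophenyl member and 27.2 kcal/mol for the 4-bromophenyl member: the two lie 2.5 kcal/mol apart, and the 4-bromophenyl member has the lower barrier.

In free energy, the 2-fluorophenyl member has a barrier of 27.2 kcal/mol and the 4-bromophenyl member one of 25.3 kcal/mol, a gap of 1.9 kcal/mol with the 4-bromophenyl member as the lower.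

The barriers move by -2.5 kcal/mol for the 2-fluorophenyl member and by -1.9 kcal/mol for the 4-bromophenyl member between electronic energy and free energy; the 4-bromophenyl member's barrier less the 2-fluorophenyl member's makes a gap of -2.5 kcal/mol before the change and of -1.9 kcal/mol after, a move of 0.6 kcal/mol.

For the 196 pairs counted in this class, which 106 reactions make up, a single barrier moves by a median of 3.1 kcal/mol, the gap of a pair by a median of 0.3 kcal/mol, signs left aside; eight of ten gaps stay within 0.7 kcal/mol; 151 of the pairs have a gap that is called in electronic energy: in free energy the order is kept in 142 of these, turned round in none and too close to call in 9; this pair is one of those counted.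

Should a further pair of this class come up, the gap in free energy is estimated as the gap in electronic energy, plus or minus 0.7 kcal/mol in eight cases of ten; the barriers themselves move at least twice as far: 3.1 kcal/mol in the median against 0.3 kcal/mol; how true the harmonic treatment is lies outside these numbers.

Worked on this pair: a move of 0.6 kcal/mol, within the allowance of 0.7 kcal/mol; the pair's order holds: the 4-bromophenyl member has the lower barrier in electronic energy and in free energy.

How often such an estimate holds was counted on some computed cases of the class; for further cases it may hold less often.

B3LYP-D3(BJ)/def2-SVP puts the electronic barriers too low: on the same geometries ωB97M-V/def2-TZVP gives 36.8 kcal/mol for the 2-fluorophenyl member and 34.8 kcal/mol for the 4-bromophenyl member.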